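`O=[C:2]=[C:6](Cl)Cl.CC(=O)[C:9]#[CH:4]`

Two chlorine atoms sit on C6 of the ketene `O=[C:2]=[C:6](Cl)Cl`, and its neighbour C2 carries the oxygen atom through a double bond. In the alkyne `[CH:4]#[C:9]C(C)=O`, C9 bears the acetyl group and C4 bears a hydrogen atom. With labels, the step reads `O=[C:2]=[C:6](Cl)Cl.CC(=O)[C:9]#[CH:4]>>CC(=O)[C:9]1=[CH:4][C:6](Cl)(Cl)[C:2]1=O`.

Two bonds form, C6-C4 and C2-C9. C6-C2 drops to a single bond. C9-C4 is a triple bond in the alkyne and a double bond in the product. The product holds a four-membered ring, and that ring keeps the acetyl group, both chlorine atoms and the ketene oxygen atom.

The step drawn here, read from left to right, is a [2+2] cycloaddition of a ketene with an alkyne to a cyclobutenone.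

How high is the saddle point on the way there? And when one saddle point can be quoted as several numbers, what does each of them count?

Start with the bare electronic energy. Unless the sentence names something else, read every energy as electronic energy at ωB97M-V/def2-TZVP on geometries from B3LYP-D3(BJ)/def2-SVP in the gas phase and every barrier as measured from the separated molecules. On that footing the calculation finds a barrier of 20.8 kcal/mol at ωB97M-V/def2-TZVP//B3LYP-D3(BJ)/def2-SVP in the gas phase, in electronic energy, above the separated molecules.

Does the zero-point energy of the vibrations change this number? The saddle point carries a barrier of 20.8 kcal/mol at ωB97M-V/def2-TZVP//B3LYP-D3(BJ)/def2-SVP in the gas phase, in electronic energy with zero-point energy, above the separated molecules. As a shift, at B3LYP-D3(BJ)/def2-SVP in the gas phase, electronic energy with zero-point energy in place of electronic energy moves the barrier, counted from the separated molecules, by 0.0 kcal/mol: the two values count as about the same.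

What of the enthalpy? The enthalpy of activation is the difference in enthalpy between the saddle point and the separated molecules, where the enthalpy of each holds its electronic energy, its zero-point energy, its thermal energy and the pressure-volume term. For this step the computed value is a barrier of 20.4 kcal/mol at ωB97M-V/def2-TZVP//B3LYP-D3(BJ)/def2-SVP in the gas phase, in enthalpy, above the separated molecules. As a shift, at B3LYP-D3(BJ)/def2-SVP in the gas phase, enthalpy in place of electronic energy moves the barrier, counted from the separated molecules, by 0.4 kcal/mol: the two values count as about the same.

What becomes of the number in free energy, with every vibration treated as harmonic? The saddle point now stands at a barrier of 32.8 kcal/mol at ωB97M-V/def2-TZVP//B3LYP-D3(BJ)/def2-SVP in the gas phase, in free energy (harmonic, 1 atm), above the separated molecules. Set beside the electronic energy, at B3LYP-D3(BJ)/def2-SVP in the gas phase, free energy (harmonic, 1 atm) in place of electronic energy raises the barrier, counted from the separated molecules, by 12.0 kcal/mol.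

How much hangs on the low modes? Treated after Grimme, they give a barrier of 33.8 kcal/mol at ωB97M-V/def2-TZVP//B3LYP-D3(BJ)/def2-SVP in the gas phase, in free energy (low modes after Grimme, 1 atm), above the separated molecules. Set beside the electronic energy once again, at B3LYP-D3(BJ)/def2-SVP in the gas phase, free energy (low modes after Grimme, 1 atm) in place of electronic energy raises the barrier, counted from the separated molecules, by 13.0 kcal/mol.

Then comes the standard state. With harmonic modes, the molar standard state gives a barrier of 30.9 kcal/mol at ωB97M-V/def2-TZVP//B3LYP-D3(BJ)/def2-SVP in the gas phase, in free energy (harmonic, 1 M), above the separated molecules. With the low modes after Grimme, this standard state gives a barrier of 31.9 kcal/mol at ωB97M-V/def2-TZVP//B3LYP-D3(BJ)/def2-SVP in the gas phase, in free energy (low modes after Grimme, 1 M), above the separated molecules.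

Where does the step lead? The step has a reaction energy of -52.4 kcal/mol at ωB97M-V/def2-TZVP//B3LYP-D3(BJ)/def2-SVP in the gas phase, in electronic energy, between the minima at the two ends of the path. It also has a reaction energy of -53.3 kcal/mol at B3LYP-D3(BJ)/def2-SVP in the gas phase, in electronic energy, between the minima at the two ends of the path.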